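Which bonds have to be made and broken in `[CH:3]#[N+:1][CH2-:7].CS(=O)(=O)[C:4](C)=[CH2:9]>>CS(=O)(=O)[C@@:4]1(C)[CH:3]=[N:1][CH2:7][CH2:9]1`, and what should I allow for in the barrier of a step like it?

Two bonds have to be made, C3-C4 and C7-C9. No bond breaks outright, and no atom leaves either molecule; C4-C9 drops to a single bond. The step drawn here, read from left to right, is a 1,3-dipolar cycloaddition of a nitrile ylide to an alkene.

Take the ylide on its own. It is a chain of three heavy atoms, C3, N1 and C7, with N1 in the middle. C3 is a terminal carbon with one hydrogen and a triple bond to N1. N1 carries the formal positive charge and a single bond to C7. C7 is a methylene end with two hydrogens and the formal negative charge.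

Now the alkene. Its double bond joins C4 and C9. C9 is a terminal methylene carbon with two hydrogens. C4 has no hydrogen: it bears a methyl group and a methylsulfonyl group, attached through sulfur. The pairing of the ends matters when you read the labels: C3 goes to C4, the carbon with the two substituents, and C7 goes to the methylene end C9. A bond from C3 to C9 is no part of this step.

The product holds a new five-membered ring of C3, C4, C9, C7 and N1. C4 now bears C3, C9, the methyl group and the methylsulfonyl group, and it is drawn as a stereocentre with one configuration. C3 keeps its hydrogen and has a double bond to N1, and the ring carries no formal charges.

Both barriers are electronic energies in the gas phase, counted from the complex of the two partners, on geometries from B3LYP-D3(BJ)/def2-SVP. The two molecules first bind to a complex that lies 9.3 kcal/mol below them at B3LYP-D3(BJ)/def2-SVP; the saddle point lies above that complex and 3.9 kcal/mol below the separated molecules: hence the barriers here count from the complex. One caution: in a basis of this size each partner borrows the other's basis functions once the two are close, which lowers the complex and the transition state by a few kcal/mol against the separated molecules (basis-set superposition). At B3LYP-D3(BJ)/def2-SVP this step's barrier is 5.4 kcal/mol, at ωB97M-V/def2-TZVP 6.6 kcal/mol: a move by +1.2 kcal/mol. The 193 steps of its class computed alike show +1.3 kcal/mol in the median for that change, eight of ten between +0.5 kcal/mol and +1.9 kcal/mol: this step lies inside that span. What to allow for on a next step of this class computed alike: 0.8 kcal/mol around the barrier at B3LYP-D3(BJ)/def2-SVP with the class's median added, as in eight of ten or more of these steps. On this step itself 5.4 kcal/mol with the median added gives 6.7 kcal/mol, 0.1 kcal/mol from the 6.6 kcal/mol at ωB97M-V/def2-TZVP: within that allowance; with nothing added the two barriers lie 1.2 kcal/mol apart; this step is one of the 193 steps counted.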